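`CC(C)/[CH:9]=[S+:4]/[O-:3].C1CC1[CH:1]=[CH2:8]>>CC(C)[C@@H:9]1[S:4][O:3][C@H:1](C2CC2)[CH2:8]1`

`CC(C)/[CH:9]=[S+:4]/[O-:3].CC(C)O[CH:1]=[CH2:8]>>CC(C)O[C@H:1]1[O:3][S:4][C@@H:9](C(C)C)[CH2:8]1`

The pair shown is made of two reactions of a single class: from left to right as drawn, a 1,3-dipolar cycloaddition of a sulfine (a thiocarbonyl oxide) to an alkene each time.

The single change between the two structures is the group on C1: a cyclopropyl group in the cyclopropyl member, an isopropoxy group in the isopropoxy member. The cyclopropyl group is joined to C1 through a ring carbon, the isopropoxy group through its oxygen. On the left-hand side of each reaction stand two molecules: the sulfine, in which C9 carries an isopropyl group and a double bond to S4, with a positive formal charge on S4 and a negative one on O3, and an alkene, in which C1 is doubly bonded to the methylene end C8. The right-hand side is one molecule, a neutral ring of five atoms running C9, S4, O3, C1, C8. It has two bonds that the left-hand side lacks, C9-C8 and O3-C1. C9-S4 drops to a single bond, C8-C1 drops to a single bond, and both formal charges are gone. On each side the changed group sits on an atom whose bonds change: on the left C1 is an alkene carbon, on the right a ring carbon bonded to O3 and C8.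

The four numbers rest on the structures optimised in the gas phase; a reaction energy is, for both members, the difference between the separate, relaxed molecules of the two sides, left-hand side subtracted from right-hand side; lower means further towards the negative; at 1.0 kcal/mol or less apart, two reaction energies are too close to call; only the medium changes; the reaction energies stay electronic and at B3LYP-D3(BJ)/def2-SVP.

The cyclopropyl member's reaction energy in the gas phase amounts to -45.9 kcal/mol, the isopropoxy member's to -50.7 kcal/mol; the difference comes to 4.8 kcal/mol, and the lower value belongs to the isopropoxy member.

In a conductor-like polarizable continuum model of toluene the reaction energy of the cyclopropyl member is -43.8 kcal/mol and that of the isopropoxy member -48.7 kcal/mol: the isopropoxy member is lower in reaction energy by 4.9 kcal/mol.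

Run the isopropoxy member's reaction forwards and the cyclopropyl member's backwards, on paper: the energy of that exchange is the isopropoxy member's reaction energy less the cyclopropyl member's.

The shifts from the gas phase to the conductor-like model of toluene are +2.1 kcal/mol (the cyclopropyl member) and +2.0 kcal/mol (the isopropoxy member); the difference reads -4.8 kcal/mol in the gas phase and -4.9 kcal/mol in the conductor-like model of toluene and so changes by 0.1 kcal/mol.

Within the class (480 counted pairs from 376 reactions), one reaction energy shifts by 1.8 kcal/mol and a pair's difference by 0.3 kcal/mol (median sizes); in eight pairs out of ten the difference changes by 0.5 kcal/mol at most; a lower member is named in the gas phase in 374 pairs; in the conductor-like model of toluene that member stays lower in 364, gives way in none, and the call is too close in 10; this pair was itself counted.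

For a pair of the class that was not counted, take the difference in the conductor-like model of toluene to be its value in the gas phase: within 0.5 kcal/mol of that value eight times out of ten; of the 374 ranked pairs the ranking survives in 364; the 0.3 kcal/mol of a difference compares with 1.8 kcal/mol for a reaction energy on its own: at least double; the accuracy of the continuum model is not what these counts test.

In this pair the difference changes by 0.1 kcal/mol, within the rule's 0.5 kcal/mol; and the isopropoxy member keeps the lower reaction energy from the gas phase to the conductor-like model of toluene.

How often such an estimate holds was counted on some computed cases of the class; for further cases it may hold less often.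

A basis as small as def2-SVP describes oxidised sulfur poorly. The gas-phase reaction energies are better taken from ωB97M-V/def2-TZVP, which on the same geometries gives -37.3 kcal/mol for the cyclopropyl member and -40.7 kcal/mol for the isopropoxy member.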